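The forecaster thought first of the stabilisation a furan ring would give up on reacting. The step as drawn, for my own reference: `COC(=O)[c:4]1[cH:1][cH:6]o[cH:9]1.FC(F)[CH:7]=[O:5]>>COC(=O)[C:4]1=[CH:1][C@@H:6]2O[C@H:9]1[C@H:7](C(F)F)[O:5]2`. As drawn, from left to right, this step is a hetero-Diels-Alder reaction of a diene with a heterodienophile. Partner A is `COC(=O)[c:4]1[cH:1][cH:6]o[cH:9]1`, which bears C1, C4, C6 and C9, and partner B is `[O:5]=[CH:7]C(F)F`, which bears O5 and C7.

Reading the drawing before anything else: partner A is a five-membered ring. The ring oxygen joins C6 to C9, C1 links C6 to C4, and the ester group hangs on C4. That puts C9 next to both the ester-bearing carbon and the ring oxygen. Partner B has a carbonyl, C7 to O5, with a difluoromethyl group on C7. The ring carbons C6 and C9 are the two ends of partner A that take up new bonds, and O5 and C7 are the atoms of partner B that meet them. Two bonds form, C9-C7 and C6-O5, and the ring oxygen ends up as a bridge between C6 and C9. C4-C1 rises to a double bond, while C9-C4, C1-C6 and C7-O5 drop to single bonds.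

Now the reasoning from the structures alone. The forecaster reasoned that the furan would be a poor diene for that first reason, and that the carbonyl would be a poor dienophile because its carbon-oxygen pi bond would be strong and polarised. The forecaster argued that the ester group on C4 would pull electron density out of the ring and leave it less nucleophilic still. The difluoromethyl group should make C7 more electrophilic and win back part of that cost. The forecaster judged C9 to be the less electron-rich terminus, and it reasoned that bonding C7 there would add to the cost. The forecaster inferred from all of these a single figure for the barrier.

The forecaster pictured electrophilic C7 reaching for C9 first, which would leave C9-C7 the shorter of the two contacts. It reasoned that C6-O5 would trail at a longer distance because the oxygen lone pairs and the polarised carbonyl should delay its closure. The forecaster assumed a roughly thermoneutral or slightly uphill reaction, and it concluded that the transition state should sit around the middle of the path.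

Now the optimised saddle point. It carries a single imaginary frequency of 470i cm-1. The mode involves both new bonds: C9-C7 makes up 57% of the stretching of the two forming bonds in the imaginary mode, and C6-O5 makes up 43% of the stretching of the two forming bonds in the imaginary mode.

Taking the carbon-carbon bond, the product side has C9-C7 at 1.57 Å at the product end of the path, and the saddle point has C9-C7 at 1.86 Å at the transition state. The forecast of 2.05 Å for C9-C7 was 0.19 Å too long. For the carbon-oxygen bond the same two points give C6-O5 at 1.45 Å at the product end of the path and C6-O5 at 2.03 Å at the transition state. The forecast of 2.35 Å for C6-O5 was 0.32 Å too long.

Energies next, with the convention written down once: unless the sentence names something else, read every energy as electronic energy at ωB97M-V/def2-TZVP on geometries from B3LYP-D3(BJ)/def2-SVP in the gas phase and every barrier as measured from the separated molecules. Bringing the two molecules to the saddle point has a price on each side. The electronic distortion energy of partner A at B3LYP-D3(BJ)/def2-SVP in the gas phase, 28.4 kcal/mol, is larger than that of partner B, 19.7 kcal/mol. The 28.4 kcal/mol of electronic energy to distort partner A, the 19.7 kcal/mol of electronic energy to distort partner B and the electronic interaction energy of -31.6 kcal/mol between them add up to the barrier of 16.5 kcal/mol in electronic energy above the separated molecules at B3LYP-D3(BJ)/def2-SVP in the gas phase. The figure to keep in these notes is a 19.7 kcal/mol barrier in electronic energy above the separated molecules at ωB97M-V/def2-TZVP//B3LYP-D3(BJ)/def2-SVP in the gas phase. The blind forecast of 28.0 kcal/mol for the barrier in electronic energy above the separated molecules at ωB97M-V/def2-TZVP//B3LYP-D3(BJ)/def2-SVP in the gas phase was 8.3 kcal/mol too high. Comparing the two ends of the step, the calculation has a -2.6 kcal/mol reaction energy in electronic energy between the separate, relaxed molecules of the two sides at ωB97M-V/def2-TZVP//B3LYP-D3(BJ)/def2-SVP in the gas phase.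

One definition for what comes now: by bond order is meant the Wiberg bond order in the IAO basis, by charge the IAO charge, at B3LYP-D3(BJ)/def2-SVP. The new bonds show a C9-C7 bond order of 0.59 at the transition state and a C6-O5 bond order of 0.35. In the old ring the saddle point has a C4-C1 bond order of 1.54, a C9-C4 bond order of 1.16 and a C1-C6 bond order of 1.25. The carbonyl of partner B stands at a C7-O5 bond order of 1.35. On charge, partner A has given up 0.30 e of charge at the transition state, and partner B has taken up 0.30 e of charge at the transition state. Along the path the bonds change in one stage.

How far along is the saddle point overall? C9-C7 stands at 63% of its change in bond order at the transition state, and C6-O5 stands at 39% of its change in bond order. The two forming bonds have made 51% of their change in bond order on average. The blind forecast that the transition state would be central holds: the transition state is central.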